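Let us begin with what the forecaster could see: the structures, the bonds that change, the level, the medium and the question, and no number from any calculation. We write the step on the board: `C[C:2](=[O:3])[N:9](C)[SiH2:5]c1cc(F)cc(F)c1>>C/[C:2]([O:3][SiH2:5]c1cc(F)cc(F)c1)=[N:9]\C`. The step drawn here, read from left to right, is a 1,3-shift of a silyl group from nitrogen to oxygen.

On the left, Si5 is bonded to N9, to two hydrogens and to an aryl ring with two fluorine atoms in the meta positions. N9 carries a methyl group and is joined to C2, and C2 bears a methyl group and a double bond to O3. On the right, Si5 is bonded to O3 and N9 has a double bond to C2. So Si5-N9 breaks and Si5-O3 forms, while C2-O3 drops to a single bond and N9-C2 rises to a double bond. What nobody can see from this drawing is how high the climb is, how long the two silicon bonds are at the saddle point, or where on the path that point lies.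

The forecaster pictured Si5 swinging across from N9 to O3. Silicon should sit between the two heteroatoms in the transition state, briefly five-coordinate. The forecaster reasoned that silicon would tolerate such an arrangement well, and that this would hold the barrier down. It expected the closed arrangement and a partial loss of amide character to push the barrier up. The two fluorine atoms should draw electron density from the ring and should make silicon readier to accept the lone pair of O3. From these opposing pulls the forecaster inferred a figure for the barrier.

For the geometry, both silicon distances should be stretched beyond normal single-bond values. The forecaster reasoned that Si5-O3 would be slightly the shorter of the two because oxygen would be the smaller atom. The forecaster concluded that the transition state would be central because silicon would be bound to both heteroatoms at once.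

Now we turn to the calculation, and we start with its convention: here the level is ωB97X-D/def2-SVP//B3LYP-D3(BJ)/def2-SVP in the gas phase, energies are told in electronic energy and a barrier is measured from the minimum at the reactant end of the path, save where something else is named. Take the overall step: the calculation has a reaction energy that comes to 6.9 kcal/mol between the minima at the two ends of the path, in electronic energy at ωB97X-D/def2-SVP//B3LYP-D3(BJ)/def2-SVP in the gas phase. How high is the climb? We arrive at a barrier of 13.6 kcal/mol above the minimum at the reactant end of the path, in electronic energy at ωB97X-D/def2-SVP//B3LYP-D3(BJ)/def2-SVP in the gas phase. The blind forecast of 24.0 kcal/mol for the barrier in electronic energy above the minimum at the reactant end of the path at ωB97X-D/def2-SVP//B3LYP-D3(BJ)/def2-SVP in the gas phase lies 10.4 kcal/mol over the calculated value.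

Next we go to the distances, with the bond that breaks. The computed structures have an Si5-N9 distance of 1.79 Å at the reactant end of the path and an Si5-N9 distance of 2.04 Å at the transition state. The forecast of 2.05 Å for Si5-N9 is 0.01 Å longer than the calculated value and counts as a hit.

For the bond that forms, we read the path from the other end, and the optimised geometries give an Si5-O3 distance of 1.71 Å at the product end of the path and an Si5-O3 distance of 1.90 Å at the transition state. The forecast of 1.95 Å for Si5-O3 is 0.05 Å longer than the calculated value and counts as a hit.

What motion carries the system across? The saddle point has a single imaginary frequency of 207i cm-1. Of the stretching of the two forming and breaking bonds in the imaginary mode, Si5-O3 makes up 43%. Of the stretching of the two forming and breaking bonds in the imaginary mode, Si5-N9 makes up 57%.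

We need a second convention for the electronic side of the board: by bond order is meant the Wiberg bond order in the IAO basis, by charge the IAO charge, at B3LYP-D3(BJ)/def2-SVP. At the saddle point we write down an Si5-O3 bond order of 0.48 at the transition state and an Si5-N9 bond order of 0.43. Beside them go an N9-C2 bond order of 1.57 and a C2-O3 bond order of 1.25. For silicon, the charges are Si5 with a charge of 0.89 e at the reactant end of the path and Si5 with a charge of 0.93 e at the transition state. Nitrogen has N9 with a charge of -0.43 e at the reactant end of the path and N9 with a charge of -0.34 e at the transition state. Oxygen has O3 with a charge of -0.49 e at the reactant end of the path and O3 with a charge of -0.54 e at the transition state.

How far along the path does this point lie? Si5-O3 has covered 63% of the way to its product bond order. Si5-N9 has covered 49% of the way to its product bond order. The two forming and breaking bonds have made 56% of their change in bond order on average. We also note a synchronicity of 0.87 at the transition state. Along the path the bonds change in one stage. The blind forecast that the transition state would be central holds: the transition state is central.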